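The ethyl member: `C[C:2]#[N+:1][CH2-:7].CC[C:4]#[C:6]C>>CC[C:4]1=[C:6](C)[C:2](C)=[N:1][CH2:7]1`
The methoxymethyl member: `C[C:2]#[N+:1][CH2-:7].COC[C:4]#[C:6]C>>COC[C:4]1=[C:6](C)[C:2](C)=[N:1][CH2:7]1`

The two reactions drawn here belong to one class: read from left to right, each is a 1,3-dipolar cycloaddition of a nitrile ylide to an alkyne.

One change between the two structures: the group on C4 of the alkyne. The ethyl member carries an ethyl group there. The methoxymethyl member carries a methoxymethyl group: a methylene carbon bonded to C4, then an oxygen, then a methyl group on that oxygen. Everything else is shared. The ylide is the same molecule in both, with N1 between C2 and C7. N1 has the formal plus charge, C7 is a methylene carbon with the formal minus charge, and C2 bears a methyl group and has a triple bond to N1. In the alkyne, C4 and C6 are the triple-bonded carbons, and C6 bears a methyl group. Two bonds form in each reaction: C2-C6 and C7-C4. No bond breaks as drawn. C6-C4 is drawn triple in the alkyne and double in the product. The varied group stands directly on C4, an atom that takes a new bond. The products are neutral five-membered rings of N1, C2, C6, C4 and C7, with a carbon-nitrogen double bond from C2 to N1 and C7 as the ring methylene.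

A gap is called only where it is larger than 1.0 kcal/mol; both members' barriers are counted from the separated molecules; one set of geometries, from B3LYP-D3(BJ)/def2-SVP, serves both levels; the barriers are given in electronic energy, in the gas phase.

At B3LYP/def2-SVP, the ethyl member has a barrier of 15.4 kcal/mol and the methoxymethyl member one of 12.9 kcal/mol: the methoxymethyl member has the lower barrier, by 2.5 kcal/mol.

For the ethyl member the barrier at B3LYP-D3(BJ)/def2-SVP is 9.0 kcal/mol, for the methoxymethyl member it is 6.3 kcal/mol, a gap of 2.7 kcal/mol with the methoxymethyl member as the lower.

With the change of level the ethyl member's barrier moves by -6.4 kcal/mol and the methoxymethyl member's by -6.6 kcal/mol; the methoxymethyl member's barrier less the ethyl member's makes a gap of -2.5 kcal/mol before the change and of -2.7 kcal/mol after, a move of 0.2 kcal/mol.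

Across 242 counted pairs of 245 reactions in this class, the sizes of the moves have these medians: 5.9 kcal/mol for a barrier, 0.7 kcal/mol for a gap; for eight of ten gaps the move is 2.1 kcal/mol or less; of the 137 pairs whose gap is called at B3LYP/def2-SVP, the order at B3LYP-D3(BJ)/def2-SVP is the same in 104, the reverse in 15 and too close to call in 18; this pair is one of those counted.

Where a further pair of the class comes in, the gap at B3LYP/def2-SVP carries over to B3LYP-D3(BJ)/def2-SVP as it is, within 2.1 kcal/mol in eight cases of ten; a barrier by itself moves by 5.9 kcal/mol in the median, at least twice as far as a gap (0.7 kcal/mol); how true either level is lies outside these numbers.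

Worked on this pair: a move of 0.2 kcal/mol, within the allowance of 2.1 kcal/mol; the methoxymethyl member has the lower barrier at B3LYP/def2-SVP and at B3LYP-D3(BJ)/def2-SVP alike: the order holds.

How often such an estimate holds was counted on some computed cases of the class; for further cases it may hold less often.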